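`CO[B:9](OC)[CH2:3][C:1]#[CH:4].[CH2:7]=[O:8]>>CO[B:9](OC)[O:8][CH2:7][CH:4]=[C:1]=[CH2:3]`

`CO[B:9](OC)[CH2:3][C:1]#[CH:4].COC[CH:7]=[O:8]>>COC[C@@H:7]([CH:4]=[C:1]=[CH2:3])[O:8][B:9](OC)OC`

Taken from left to right as drawn, each of the two reactions is a propargylboration of an aldehyde, in which the far end of the triple bond takes the carbonyl carbon over a ring of six.

The hydrogen member and the methoxymethyl member start from the same boron compound on the left: C3 is a methylene carbon carrying boron B9 with its two methoxy groups, and C3 is also joined to C1, which is triple-bonded to the terminal carbon C4. Its partner on the left is an aldehyde with carbonyl carbon C7 and oxygen O8: formaldehyde in the hydrogen member, methoxyacetaldehyde in the methoxymethyl member. The right-hand side of each reaction is one molecule, with an allene chain running C3, C1, C4, with C4 bonded to C7, and with C7 bonded through O8 to B9. In both members the right-hand side has two bonds that the left has not, C4-C7 and B9-O8, and C3-B9 is gone. C1-C3 rises to a double bond, C4-C1 is a double bond in place of a triple one, and O8-C7 drops to a single bond. The one group that changes is the substituent on C7: a hydrogen in the hydrogen member, a methoxymethyl group in the methoxymethyl member. It sits directly on an atom whose bonds change, on both sides: the carbonyl carbon on the left, the carbon between C4 and O8 on the right.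

The reaction energies compared are electronic ones, from the single level B3LYP-D3(BJ)/def2-SVP; a reaction energy is, for both members, the difference between the separate, relaxed molecules of the two sides, left-hand side subtracted from right-hand side; in the solvent model no structure is relaxed again: reactants and products stand as optimised in the gas phase; reaction energies are ranked with their signs, the more negative being the lower, and not ranked at 1.0 kcal/mol or less apart.

In the gas phase the hydrogen member shows a reaction energy of -53.0 kcal/mol, the methoxymethyl member one of -51.0 kcal/mol: a difference of 2.0 kcal/mol, and the hydrogen member lies lower.

For the reaction energy in a conductor-like polarizable continuum model of acetonitrile the calculation returns -49.6 kcal/mol for the hydrogen member and -46.3 kcal/mol for the methoxymethyl member; the two differ by 3.3 kcal/mol, with the hydrogen member the lower.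

Subtracting the hydrogen member's reaction energy from the methoxymethyl member's gives the energy of a formal exchange: the methoxymethyl member's reaction forwards, the hydrogen member's backwards.

Between the gas phase and the conductor-like model of acetonitrile the shifts in reaction energy are +3.4 kcal/mol for the hydrogen member, +4.7 kcal/mol for the methoxymethyl member; the difference reads +2.0 kcal/mol in the gas phase and +3.3 kcal/mol in the conductor-like model of acetonitrile and so changes by 1.3 kcal/mol.

The count for this class covers 37 pairs built from 41 reactions: one reaction energy shifts by 3.5 kcal/mol and a pair's difference by 0.4 kcal/mol (median sizes); in eight pairs out of ten the difference changes by 0.8 kcal/mol at most; of 26 pairs with a lower member in the gas phase, that member is still the lower in the conductor-like model of acetonitrile in 26, the other one in none, and the call is too close in none; this pair was itself counted for the class.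

If a pair is a new one of this class, carry the difference in the gas phase over unchanged; eight times out of ten the difference in the conductor-like model of acetonitrile lies within 0.8 kcal/mol of that; the lower member stays the lower in 26 of 26 pairs that can be ranked; for a single reaction energy the median shift is 3.5 kcal/mol: at least twice a difference's 0.4 kcal/mol; agreement between the two settings is counted; the accuracy of the continuum model is a separate matter.

This pair: a change of 1.3 kcal/mol in the difference, outside the 0.8 kcal/mol that covers eight pairs in ten; the hydrogen member stays the lower member, in the gas phase and in the conductor-like model of acetonitrile.

How often such an estimate holds was counted on some computed cases of the class; for further cases it may hold less often.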